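What happens, bond by bond, when this open chain with a furan ring on it closes up, and how high is the way over?

Let us take it slowly, and start with the groups on the reacting atoms, as drawn in `c1coc([C:7](CCC/[CH:8]=[CH:2]/[CH:1]=[CH2:5])=[CH2:9])c1>>c1coc([C@@:7]23CCC[C@H:8]2[CH:2]=[CH:1][CH2:5][CH2:9]3)c1`. C7 carries a furan ring and is double bonded to C9, a methylene end. C7 also carries a chain of three methylene groups, and that chain ends on C8. C8 is double bonded to C2, C2 is joined to C1, and C1 is double bonded to C5, another methylene end.

The step drawn here, read from left to right, is an intramolecular Diels-Alder reaction.

Two bonds form, C5-C9 and C8-C7. In the same step C5-C1, C2-C8 and C9-C7 each drop to a single bond, and C1-C2 rises to a double bond. The product `C1=C[C@@H]2CCC[C@@]2(c2ccco2)CC1` holds a five-membered ring fused to a six-membered ring.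

What would one expect from these structures alone? The forecaster reasoned that the short chain would hold C8 and C7 close. It concluded that C8-C7 should change before C5-C9. It judged that the transition state should be central. It assumed that the path would run in one continuous stage through a single transition state. The forecaster reasoned that the furan ring on C7 should ease the climb a little. It reasoned that the quaternary carbon forming at C7 should make the climb harder, and that the trans arrangement should do so too.

Now to the calculation. For everything that follows, the level is B3LYP-D3(BJ)/def2-SVP in the gas phase and the energies are given in electronic energy, unless something else is named; a barrier is counted from the minimum at the reactant end of the path. Likewise, by bond order is meant the Wiberg bond order in the IAO basis.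

Keep your eye on C5-C9 and C8-C7. 26% into the stretch of the path in which the bonds change, the electronic energy at B3LYP-D3(BJ)/def2-SVP in the gas phase stands at 17.5 kcal/mol above the minimum at the reactant end of the path; C5-C9 is 2.41 Å long (bond order 0.18), C8-C7 is 2.52 Å long (0.11).

Where does the transition state lie? The transition state lies at 44% of the stretch of the path in which the bonds change. The blind forecast that the transition state would be central does not hold: judged by how far the bond changes have come, the transition state is early.

How high is the top of the path? The calculation gives a barrier in electronic energy above the minimum at the reactant end of the path at B3LYP-D3(BJ)/def2-SVP in the gas phase that comes to 20.7 kcal/mol, and right beside it stands a barrier in electronic energy above the minimum at the reactant end of the path at ωB97M-V/def2-TZVP//B3LYP-D3(BJ)/def2-SVP in the gas phase that comes to 26.1 kcal/mol. The blind forecast of 22.0 kcal/mol for the barrier in electronic energy above the minimum at the reactant end of the path at B3LYP-D3(BJ)/def2-SVP in the gas phase lies 1.3 kcal/mol over the calculated value and counts as a hit.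

Look again at the same two bonds, C5-C9 and C8-C7. 50% into the stretch of the path in which the bonds change, the electronic energy at B3LYP-D3(BJ)/def2-SVP in the gas phase stands at 20.1 kcal/mol above the minimum at the reactant end of the path; C5-C9 is 2.08 Å long (bond order 0.55), C8-C7 is 2.30 Å long (0.33).

At 50% of that stretch the path is not yet at its end: the energy there lies 46.0 kcal/mol above the minimum at the product end of the path. The step as a whole has a reaction energy of -25.9 kcal/mol in electronic energy between the minima at the two ends of the path at B3LYP-D3(BJ)/def2-SVP in the gas phase.

Do C5-C9 and C8-C7 change together or one after the other? The blind forecast that C8-C7 would change before C5-C9 along the path has the numbers leaning against it: they put C5-C9 ahead, though not by enough on every measure for a firm call.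

And in how many stages does the path run? The forecast that the path would run in one stage holds: along the path the bonds change in one stage.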